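`C/[CH:3]=[CH:8]/[CH2:2][SiH3:7]`

Which bond is made and which is broken, Si7-C3 or Si7-C2, in `C/[CH:3]=[CH:8]/[CH2:2][SiH3:7]>>C[C@H:3]([CH:8]=[CH2:2])[SiH3:7]`? As drawn, from left to right, this step is a 1,3-silyl shift of an allylsilane.

Si7-C3 forms. Si7-C2 breaks. The two bonds share the silicon atom Si7, which carries three hydrogen atoms in the reactant and the same three in the product.

What does the silicon atom start on? The reactant `C/[CH:3]=[CH:8]/[CH2:2][SiH3:7]` is an open chain of four carbon atoms with a silyl group at one end. C2 is a methylene carbon, joined to Si7 and to C8. C8 bears one hydrogen atom and is joined by the double bond to C3. C3 bears one hydrogen atom and the unlabelled methyl group that closes the chain.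

What becomes of the double bond? C2-C8 rises to a double bond. C8-C3 drops to a single bond. The four carbon atoms stay joined in the same sequence, and no carbon-carbon bond is made or broken outright. Neither side holds a ring.

What is new in the product? In `[CH2:2]=[CH:8][C@@H:3](C)[SiH3:7]`, C3 now bears the silyl group beside its hydrogen atom, its methyl group and C8, and it is a stereocentre as drawn. C2 is now the methylene end of a terminal double bond and has no bond to silicon. Reactant and product are neutral isomers, with no formal charge on any atom.

On geometries from B3LYP-D3(BJ)/def2-SVP throughout: electronic energies in the gas phase, with barriers from the reactant at its lowest located minimum. -2.2 kcal/mol: by so much this step's barrier moves from B3LYP-D3(BJ)/def2-SVP, 51.0 kcal/mol, to ωB97M-V/def2-TZVP, 48.8 kcal/mol. Its class, 138 steps computed alike, has a median of -1.5 kcal/mol for that change, with eight of ten from -2.7 kcal/mol to 0.0 kcal/mol: this step lies inside that span. Add the class's median to a barrier at B3LYP-D3(BJ)/def2-SVP: in eight of ten or more of these steps the sum lay within 1.5 kcal/mol of the barrier at ωB97M-V/def2-TZVP; on a next step of the class allow for as much. For this step the sum is 49.5 kcal/mol and the barrier at ωB97M-V/def2-TZVP 48.8 kcal/mol: 0.7 kcal/mol apart, within the allowance; without the median added the miss is 2.2 kcal/mol; this step is one of the 138 steps counted.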